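Which bonds have to be made and broken between the labelled atoms of `CC(=O)[C:1]1=[CH:3][C@@H:7]2[C:8](=O)[O:2][C@@:11]1(c1ccccc1)[CH:6]=[CH:10]2>>O=[C:8]=[O:2].CC(=O)[c:1]1[c:11](-c2ccccc2)[cH:6][cH:10][cH:7][cH:3]1`? As drawn, from left to right, this step is a retro-Diels-Alder loss of carbon dioxide from the bicyclic adduct of a 2-pyrone and an alkyne. C7-C8 and C11-O2 are the two bonds that break. No bond forms between atoms that are unbonded in the reactant.

What is the reactant built from? It is a bicycle with C7 and C11 as its bridgeheads, joined by three bridges of two atoms each: C3 and C1, C10 and C6, C8 and O2. Each pair of bridges closes a six-membered ring. The bridge of C8 and O2 is a cyclic ester, with a carbonyl oxygen on C8.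

What sits at these atoms? C7 carries a hydrogen and C11 a phenyl group. C1 carries an acetyl group, and C3, C6 and C10 carry one hydrogen each.

What leaves the bicycle? C8 departs with O2 and its carbonyl oxygen as `O=[C:8]=[O:2]`. O2-C8, a single bond in the reactant, rises to a double bond in this small molecule.

What becomes of the other six carbons? C1, C3, C7, C10, C6 and C11, in that order around the ring, are the ring atoms of `CC(=O)[c:1]1[cH:3][cH:7][cH:10][cH:6][c:11]1-c1ccccc1`, a benzene ring with two substituents on neighbouring carbons. C7-C10, C7-C3, C6-C11 and C11-C1 are drawn single in the reactant, C10-C6 and C3-C1 are drawn double there, and all six are bonds of the benzene ring in the product.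

Reaction energies are differences between the separate, relaxed molecules of the two sides; one set of geometries, optimised at B3LYP-D3(BJ)/def2-SVP, serves both levels; all energies are electronic energies in the gas phase. For this step the calculation gives a reaction energy of -47.4 kcal/mol at M06-2X/def2-TZVP and of -44.4 kcal/mol at ωB97M-V/def2-TZVP, a shift of +3.0 kcal/mol. Over 367 counted steps of this class, the shift has a median of +2.7 kcal/mol, eight of ten from +2.4 kcal/mol to +3.2 kcal/mol; among those counted, this step lies inside that span. For a further step of this class, add 2.7 kcal/mol to the value at M06-2X/def2-TZVP, and the result estimates its reaction energy at ωB97M-V/def2-TZVP, with a margin of 0.5 kcal/mol (how far the span above reaches from its median); the margin is on the shift between the two levels alone, not on how accurate either level is. Applied to this step, the rule turns -47.4 kcal/mol into -44.7 kcal/mol (plus 2.7 kcal/mol), against -44.4 kcal/mol at ωB97M-V/def2-TZVP; the difference, 0.3 kcal/mol, is inside the margin.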